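Start with what you can read off the drawing, `CO[C:7]1=[C:6](OC)[C@H:5](C(C)(C)C)[C:2]1=O>>CO[C:7](/[C:6](OC)=[CH:5]/C(C)(C)C)=[C:2]=O`, and look at the groups around the ring. The ring of the reactant has four members. C7 and C6 are joined by the ring double bond and each carries a methoxy group. C5 carries a hydrogen and a tert-butyl group, and it sits next to C6. C2 is the ketone carbon, bonded to C7 and to C5.

What has to change? C2-C5 breaks, and that opens the ring. C6-C5 rises to a double bond, C7-C6 drops to a single bond, and C2-C7 rises to a double bond, so C2 ends up with double bonds to C7 and to its oxygen. As drawn, from left to right, this step is an electrocyclic ring opening of a cyclobutenone to a vinylketene.

Before any number, hear how the forecaster reasoned. The forecaster reasoned that the methoxy groups on C6 and C7 would ease the break of C2-C5 by taking up some positive character at C7. The forecaster expected the tert-butyl group on C5 to swing outward as the ring opens, and that rotation should ease the process again. The forecaster judged that this help should lower the intrinsic cost of the opening somewhat. The forecaster reasoned that forming the ketene would offset the energy released by the ring, so the overall energy change should be small and the transition state should sit near the middle of the path. The forecaster pictured the stretching of the bond and the rotation at C5 going on in a single stage, with no intermediate.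

Now walk along the path with me. Unless something else is named, an energy here is an electronic energy at B3LYP-D3(BJ)/def2-SVP in the gas phase, and a barrier is counted from the minimum at the reactant end of the path. Bond orders are Wiberg bond orders in the IAO basis and charges are IAO charges.

Keep your eye on C2-C5: at 24% of the stretch of the path in which the bonds change the electronic energy at B3LYP-D3(BJ)/def2-SVP in the gas phase is 19.1 kcal/mol above the minimum at the reactant end of the path, with C2-C5 at 1.78 Å (bond order 0.76).

Where does the transition state lie? The transition state comes at 52% of the stretch of the path in which the bonds change. As for its position, the blind forecast that the transition state would be central does not hold: judged by how far the bond change has come at the transition state, 68% (under 40% early, over 60% late), the transition state is late; the per cent of the stretch says where it lies on the way, which is another measure.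

And the shape of the path? The blind forecast that the path would run in one stage holds: the path runs in one stage.

How high is that climb? The calculation gives a barrier of 32.2 kcal/mol in electronic energy above the minimum at the reactant end of the path at ωB97M-V/def2-TZVP//B3LYP-D3(BJ)/def2-SVP in the gas phase. Beside it stands a barrier of 28.5 kcal/mol in electronic energy above the minimum at the reactant end of the path at B3LYP-D3(BJ)/def2-SVP in the gas phase. The blind forecast of 27.0 kcal/mol for the barrier in electronic energy above the minimum at the reactant end of the path at B3LYP-D3(BJ)/def2-SVP in the gas phase came out 1.5 kcal/mol too low, which counts as a hit.

Now go beyond the transition state and return to C2-C5: at 74% of the stretch of the path in which the bonds change the electronic energy at B3LYP-D3(BJ)/def2-SVP in the gas phase is 26.0 kcal/mol above the minimum at the reactant end of the path, with C2-C5 at 2.57 Å (bond order 0.13).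

The point at 74% of that stretch is not the path's end: its energy stands 5.2 kcal/mol above the minimum at the product end of the path. The whole step comes with a reaction energy of 20.8 kcal/mol in electronic energy between the minima at the two ends of the path at B3LYP-D3(BJ)/def2-SVP in the gas phase. At this level, the overall energy change is larger than the small one the forecaster expected.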